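Start with the drawn structures: `c1c(c2c(cc1)C(/C(=C\NC(C)(C)C)C(=O)N2[CH2:5]CC=C)=O)C.C1(c2ccccc2C([N:4]1[O:9])=O)=O>>c12N(C(=O)/C(=C/NC(C)(C)C)C(=O)c2cccc1C)[CH:5]CC=C.c1c2C(=O)[N:4]([OH:9])C(=O)c2ccc1`. On the left, C5 in the substrate carries H5 and is bonded to the ring nitrogen, and O9 in the phthalimide oxyl sits on N4. On the right, the former H5 is bonded to O9 and C5 is a radical carbon. So C5-H5 breaks and H5-O9 forms.

The reaction is a hydrogen atom transfer to the phthalimide N-oxyl radical.

The forecaster saw the drawings, the bonds that change, the method and the questions, and no number. The forecaster reasoned that the nitrogen lone pair would stabilise the new radical at C5 and weaken the C5-H5 bond. It reasoned that this lone pair is shared with the lactam carbonyl and the aromatic ring, so the help should be limited. The forecaster judged that the bond broken would be similar in strength to the bond formed or slightly stronger, so the step should get little help from driving force. It expected the electrophilic oxyl radical and the carbon next to nitrogen to be favourably polarised, which should lower the barrier somewhat. The forecaster thought that a transfer between a carbon and an oxygen should carry an intrinsic cost. From these points it guessed one value for the barrier. The forecaster expected C5-H5 to be stretched at the saddle point and H5-O9 to be slightly shorter than C5-H5, since an oxygen-hydrogen bond should be inherently shorter.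

Now for the calculation. The measure is gas-phase electronic energy, from the two partners' complex. The origin of coordinates and energies is OrbMol v2 (a neural network potential). The potential imitates ωB97M-V/def2-TZVPD. The electronic energies were corrected by a small network trained on like steps at the potential's target DFT level.

How high is the step? It has a 26.7 kcal/mol barrier, and the blind guess of 12.0 kcal/mol for the barrier ended up 14.7 kcal/mol too low. Between the two sides there is a 9.3 kcal/mol reaction energy between the minima at either end, the products lying together as one complex. At this level, from complex to complex, the step is more uphill than the forecaster's guess on the bond strengths implied. One conformer and arrangement of the partners was followed, and a lower one may exist.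

Next, the geometry. On the phthalimide side, the optimised structures show N4-O9 measuring 1.25 Å at the start of the path, N4-O9 at 1.33 Å at the saddle and N4-O9 at 1.36 Å at the product end. On the carbon side, they show C5-H5 at 1.09 Å at the reactant end of the path, then C5-H5 at 1.31 Å at the transition state. The guess of 1.29 Å for C5-H5 ended up 0.02 Å too short. On the oxygen side, the product has an H5-O9 length of 0.99 Å in the path's last minimum, and the transition state has H5-O9 measuring 1.25 Å in the transition state. The forecast of 1.21 Å for H5-O9 came out 0.04 Å too short. Electronic energies hold no zero-point energy, and a hydrogen moves in this step. A hydrogen bond that is not drawn joins the former H5 to a carbonyl oxygen (three bonds from C5) at the end.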